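The ring to hold in mind is the ring of reacting atoms at the saddle point of the step `FC(F)(F)[C:3]([CH:2]=[CH2:8])=[O:5].C1CO[CH:9]=[CH:6]C1>>FC(F)(F)[C:3]1=[CH:2][CH2:8][C@H:6]2CCCO[C@H:9]2[O:5]1`: six atoms, exo, running O5, C3, C2, C8, C6, C9 and back to O5. As drawn, from left to right, this step is a hetero-Diels-Alder reaction of a heterodiene with an alkene.

On the left stands the heterodiene, `[CH2:8]=[CH:2][C:3](=[O:5])C(F)(F)F`: a chain of four atoms, O5, C3, C2, C8, with a double bond at each end of it. On the right stands the alkene, `[CH:6]1=[CH:9]OCCC1`: a six-membered ring holding one oxygen and one double bond, the one between C9 and C6.

Now what sits on the reacting atoms, as drawn. C3 is the carbonyl carbon and carries the trifluoromethyl group, so that group stands on an inner atom of the chain, right next to O5 and C2. C2 has one hydrogen. C8 is a methylene end with two hydrogens. On the alkene, C9 bears one hydrogen and the ring oxygen. C6 bears one hydrogen and a ring methylene group.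

Bond changes, then. Two bonds form, C8-C6 and O5-C9. So the methylene end of the chain joins the alkene carbon that carries the ring methylene, and the carbonyl oxygen joins the alkene carbon that carries the ring oxygen. As drawn, nothing breaks. The other four changes are changes of order: C2-C3 rises to a double bond, C8-C2 drops to a single bond, C3-O5 drops to a single bond, and C6-C9 drops to a single bond.

The product is `FC(F)(F)[C:3]1=[CH:2][CH2:8][C@H:6]2CCCO[C@H:9]2[O:5]1`: two six-membered rings sharing the C6-C9 bond. One is the old ring with its oxygen. The new one is made of O5, C3, C2, C8, C6 and C9, and it holds one oxygen and one carbon-carbon double bond. C9 now carries two oxygens, O5 and the old ring oxygen, plus its hydrogen. C6 carries its hydrogen, C8 and the ring methylene group. Both are stereocentres as drawn. The trifluoromethyl group stays on C3, which now has O5 on a single bond and C2 on a double bond. C8 stays a methylene group, now between C2 and C6.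

Counted from the complex of the two partners, the energies are electronic, at B3LYP-D3(BJ)/def2-SVP in the gas phase; how far a bond has come is measured by the share made of its change in Wiberg bond order from end to end of the path. 18.4 kcal/mol is the barrier, -29.8 kcal/mol the reaction energy. At the saddle point C8-C6 measures 2.02 Å (bond order 0.50) and O5-C9 measures 2.34 Å (bond order 0.18). 35%: so far, on the mean, the two forming bonds have come at the saddle point; over 165 steps of the class, computed alike, the median is 35%, and the middle eight tenths run from 28% to 42%: this step lies inside that span. Cut in two at their median reaction energy, -29.0 kcal/mol, these steps part so: the more downhill half has its saddle points at a median of 30%, the other half at 39%: in this class the bonds have come less far at the saddle points of the more downhill steps; this step is of the more downhill half. Three classes, computed alike and ordered by their median reaction energies, each with that median and, behind it, the median of how far the bonds have come at its saddle points: an epoxidation of an alkene by a peracid (the Prilezhaev reaction), 120 steps: -52.6 kcal/mol, 28%; this step's class, 165 steps: -29.0 kcal/mol, 35%; a [2+2] cycloreversion of a beta-lactam to an alkene and an isocyanate, 34 steps: +13.8 kcal/mol, 66%. Over the steps of this step's class the bond in C8-C6's place is the further along at the saddle point in 63 of every 100, the one in O5-C9's place in 0; in 37 the two are level or no call can be made; in this step C8-C6 is the further along. On a next step of this step's class allow for 7 points to either side of the class's median: eight of ten or more of its steps lie within that; less far the more downhill that next step is.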